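The ethyl member is drawn as `CC[N+:5]([BH-:7](C)C)=[C:9](C)C>>CC[N:5]([B:7](C)C)[CH:9](C)C`, and the difluoromethyl member as `C[BH-:7](C)[N+:5](C(F)F)=[C:9](C)C>>C[B:7](C)[N:5](C(F)F)[CH:9](C)C`. One class holds both reactions shown: taken from left to right as drawn, either one is a hydride shift from boron to carbon in the Lewis adduct of a borane and an imine.

In both members the reacting core is identical: B7 bears H7 and two methyl groups and is bonded to N5, while N5 is joined by a double bond to C9, which bears two methyl groups. Each left-hand side is one molecule, drawn with a formal negative charge on B7 and a formal positive charge on N5. Each right-hand side is one neutral molecule, in which B7 carries three substituents. The right-hand side has a new bond, H7-C9, and B7-H7 is lost, so the former H7 stands on C9 and has left B7. C9-N5 drops to a single bond. The one group that is changed is the substituent on N5: an ethyl group in the ethyl member, and in the difluoromethyl member a difluoromethyl group, whose two fluorine atoms stand on the carbon bonded to N5. On both sides of each reaction this group sits on N5, an atom of the changing bond C9-N5, and next to neither H7 nor any atom beyond B7 and C9; N5 itself is bonded to both B7 and C9.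

A reaction energy is, for both members, the difference between the reactant and the product, each at its lowest located minimum, left-hand side subtracted from right-hand side; a difference of 1.0 kcal/mol or less is too close to call; above that, the lower reaction energy is the more negative or less positive one; at neither level is a structure relaxed again: reactants and products stand as optimised at B3LYP-D3(BJ)/def2-SVP; what is compared throughout is the electronic reaction energy in the gas phase. The ethyl member has a reaction energy of -29.6 kcal/mol at B3LYP-D3(BJ)/def2-SVP, the difluoromethyl member one of -36.3 kcal/mol; the difluoromethyl member's reaction energy is the lower of the two, by 6.7 kcal/mol. At ωB97M-V/def2-TZVP, -29.7 kcal/mol is computed as the reaction energy of the ethyl member, -36.4 kcal/mol as that of the difluoromethyl member; the difluoromethyl member's reaction energy is the lower of the two, by 6.7 kcal/mol. On paper, the difluoromethyl member's reaction forwards and the ethyl member's backwards add up to an exchange, whose energy is the difluoromethyl member's reaction energy less the ethyl member's. From B3LYP-D3(BJ)/def2-SVP to ωB97M-V/def2-TZVP, -0.1 kcal/mol is the shift of the ethyl member's reaction energy and -0.1 kcal/mol that of the difluoromethyl member's; the difference is -6.7 kcal/mol both times: unchanged to the tenth. For this class the count runs over 130 pairs, which draw on 95 reactions: signs aside, the median is 0.3 kcal/mol for a reaction energy's shift and 0.3 kcal/mol for a difference's change, and 0.6 kcal/mol bounds the change in eight pairs out of ten; 86 pairs can be ranked at B3LYP-D3(BJ)/def2-SVP, and at ωB97M-V/def2-TZVP the ranking is unchanged in 79, reversed in none and lost, as too close, in 7; this pair is one of the pairs counted for the class. On a further pair from this class, the difference at B3LYP-D3(BJ)/def2-SVP serves as the estimate at ωB97M-V/def2-TZVP, to within 0.6 kcal/mol eight times out of ten; in 79 of the 86 ranked pairs the lower member stays the same; here the difference is no steadier than a single reaction energy, whose median shift is 0.3 kcal/mol against 0.3 kcal/mol; the counts compare one setting with the other and give no verdict on either level. The rule holds exactly here: the difference is the same to the tenth at both settings; the ranking is the same both times: the difluoromethyl member lies lower at B3LYP-D3(BJ)/def2-SVP and at ωB97M-V/def2-TZVP.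

How often such an estimate holds was counted on some computed cases of the class; for further cases it may hold less often.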